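Read from the drawing, `C[c:3]1[n:4][n:9][cH:1][n:7][n:5]1.COB(OC)[CH:2]=[CH2:11]>>COB(OC)[C@H:2]1[C@@:3]2(C)[N:4]=[N:9][C@H:1]([N:7]=[N:5]2)[CH2:11]1` puts a methyl group on C3 of the ring and a boron atom with two methoxy groups on C2 of the alkene. C1 bears a hydrogen atom, and C11 is a methylene end. The ring of six atoms holds four nitrogen atoms. As drawn, from left to right, this step is a Diels-Alder reaction of an azine with an alkene. The new bonds are C3-C2 and C1-C11. C2-C11 drops to a single bond. N4-N9 rises to a double bond, and N5-N7 rises to a double bond.

The forecaster reasoned that both new bonds would close in a single event. It reasoned that the methyl group on C3 would push electron density into a ring that wanted to be electron-poor. The forecaster expected that donation to slow the addition. It thought the boron group would make the alkene polarizable and lend C11 a slightly nucleophilic character, though the latter is probably mistaken, as this group is a weak pi acceptor that tends to make the far carbon slightly electrophilic. The forecaster judged that joining the two substituted carbons C2 and C3 would add to the barrier. The forecaster pictured a moderately activated alkene meeting a mildly donor-substituted ring. For the energy of the whole step, the forecaster reasoned that two new carbon-carbon sigma bonds would outweigh the lost stabilization of the ring. It thought that stabilization would be modest in a ring so rich in nitrogen. The forecaster expected the bicyclic framework and the quaternary C3 to take back part of the gain. It concluded that the step would run clearly downhill.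

Unless the sentence names something else, read every energy as electronic energy at ωB97M-V/def2-TZVP on geometries from B3LYP-D3(BJ)/def2-SVP in the gas phase and every barrier as measured from the separated molecules. The calculation gives a barrier of 11.2 kcal/mol at ωB97M-V/def2-TZVP//B3LYP-D3(BJ)/def2-SVP in the gas phase, in electronic energy, above the separated molecules. The blind forecast of 24.0 kcal/mol for the barrier in electronic energy above the separated molecules at ωB97M-V/def2-TZVP//B3LYP-D3(BJ)/def2-SVP in the gas phase proved 12.8 kcal/mol too high.

The count can also begin at the complex that the two partners form at the reactant end of the path. The same saddle point carries a barrier of 17.1 kcal/mol at ωB97M-V/def2-TZVP//B3LYP-D3(BJ)/def2-SVP in the gas phase, in electronic energy, above the complex of the two partners. Counted from the complex of the two partners the barrier in electronic energy at B3LYP-D3(BJ)/def2-SVP in the gas phase is 9.4 kcal/mol higher than counted from the separated molecules. One caution: in a basis of this size each partner borrows the other's basis functions once the two are close, which lowers the complex and the transition state by a few kcal/mol against the separated molecules (basis-set superposition).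

The method is the next thing to vary. Keeping the structures of the saddle point and of the minima on both sides as B3LYP-D3(BJ)/def2-SVP gave them, the barrier in electronic energy above the separated molecules in the gas phase is 6.0 kcal/mol at B3LYP-D3(BJ)/def2-SVP, 17.1 kcal/mol at B3LYP/6-31G(d), 13.1 kcal/mol at ωB97X-D/def2-TZVP and 11.2 kcal/mol at ωB97M-V/def2-TZVP. Taken one at a time, from B3LYP-D3(BJ)/def2-SVP to B3LYP/6-31G(d)//B3LYP-D3(BJ)/def2-SVP the barrier, counted from the separated molecules, rises by 11.1 kcal/mol; both barriers are in electronic energy in the gas phase. Likewise, from B3LYP-D3(BJ)/def2-SVP to ωB97X-D/def2-TZVP//B3LYP-D3(BJ)/def2-SVP the barrier, counted from the separated molecules, rises by 7.1 kcal/mol; both barriers are in electronic energy in the gas phase.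

Two continuum models were applied to each of two solvents. Beginning with the conductor-like pair, at B3LYP-D3(BJ)/def2-SVP, in electronic energy, a conductor-like polarizable continuum model of acetonitrile in place of the gas phase moves the barrier, counted from the separated molecules, by 0.8 kcal/mol: the two values count as about the same; at B3LYP-D3(BJ)/def2-SVP, in electronic energy, a conductor-like polarizable continuum model of toluene in place of the gas phase moves the barrier, counted from the separated molecules, by 0.5 kcal/mol: the two values count as about the same. With the other model, at B3LYP-D3(BJ)/def2-SVP, in electronic energy, the SMD (solvation model based on density) continuum model of acetonitrile in place of the gas phase raises the barrier, counted from the separated molecules, by 1.8 kcal/mol; at B3LYP-D3(BJ)/def2-SVP, in electronic energy, the SMD (solvation model based on density) continuum model of toluene in place of the gas phase raises the barrier, counted from the separated molecules, by 2.6 kcal/mol.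

The step ends at the bicyclic product `COB(OC)[C@@H]1C[C@H]2N=N[C@]1(C)N=N2`. The step has a reaction energy of -25.0 kcal/mol at ωB97M-V/def2-TZVP//B3LYP-D3(BJ)/def2-SVP in the gas phase, in electronic energy, between the separate, relaxed molecules of the two sides. For that quantity, the blind forecast of -27.0 kcal/mol for the reaction energy in electronic energy between the separate, relaxed molecules of the two sides at ωB97M-V/def2-TZVP//B3LYP-D3(BJ)/def2-SVP in the gas phase proved 2.0 kcal/mol too low, which counts as a hit. The path shows a reaction energy of -17.8 kcal/mol at ωB97M-V/def2-TZVP//B3LYP-D3(BJ)/def2-SVP in the gas phase, in electronic energy, between the minima at the two ends of the path. The path also shows a reaction energy of -12.1 kcal/mol at B3LYP-D3(BJ)/def2-SVP in the gas phase, in electronic energy, between the minima at the two ends of the path.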